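Which bonds are made and broken in `C/[C:3](=[N:7]\C1CC1)[N-:5][N+:4]#[C:1]c1cccc([N+](=O)[O-])c1>>C[c:3]1[n:7](C2CC2)[c:1](-c2cccc([N+](=O)[O-])c2)[n:4][n:5]1`, and what barrier does the calculation give for this step?

The step drawn here, read from left to right, is a ring closure of an N-imidoyl nitrile imine to a 4H-1,2,4-triazole.

One bond has to be made, C1-N7, and no bond has to be broken outright. The other changes are changes of bond order between atoms that stay bonded. C1-N4 is drawn as a triple bond in the reactant and as a double bond in the product, C3-N7 drops to a single bond, and N5-C3 rises to a double bond. The reactant is an open chain of five atoms, running C1, N4, N5, C3, N7, with a formal positive charge on N4 and a formal negative charge on N5. C1 is the carbon end of the triple bond and carries a phenyl ring with a nitro group in the meta position. C3 carries a methyl group. N7, at the other end of the chain, carries a cyclopropyl group. The new bond joins these two chain ends, C1 and N7. The product is a five-membered ring of two carbons and three nitrogens. In it, N7 bears the cyclopropyl group and is bonded to both ring carbons, and neither N4 nor N5 carries a formal charge.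

The geometries come from B3LYP-D3(BJ)/def2-SVP; the barriers, electronic energies in the gas phase, count from the reactant at its lowest located minimum. Between B3LYP-D3(BJ)/def2-SVP and ωB97M-V/def2-TZVP this step's barrier moves by -0.6 kcal/mol: from 4.5 kcal/mol to 3.9 kcal/mol. In its class 65 steps are computed alike, median move -1.1 kcal/mol; the middle eight tenths reach from -1.8 kcal/mol to -0.8 kcal/mol: this step lies over the upper end of that span. Take what B3LYP-D3(BJ)/def2-SVP gives for the barrier of a next step computed alike, add the class's median, and the result estimates the ωB97M-V/def2-TZVP barrier within an allowance of 0.7 kcal/mol: among the steps counted the allowance covered eight of ten or more. Left as it stands, this step's 4.5 kcal/mol at B3LYP-D3(BJ)/def2-SVP lies 0.6 kcal/mol from its barrier at ωB97M-V/def2-TZVP; the sum with the median is 3.4 kcal/mol, 0.5 kcal/mol the distance left: within the allowance; that allowance is the span's longer side from the median: a step can lie beyond the end nearer the median and within the allowance. This step does not belong to the 65 steps counted.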